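Here is today's step, and I want you to read it as the forecaster did, from the drawing alone: `C[C:3](=O)[O:4]/[C:6](C)=[N:9]/c1ccco1>>C[C:3](=O)[N:9](c1ccco1)[C:6](C)=[O:4]`. Seeing only these structures, the forecaster pictured the acetyl carbon C3 passing from O4 to N9 within one molecule. It expected a cyclic arrangement with C3 bound to both atoms.

The step drawn here, read from left to right, is a Mumm rearrangement.

Now read the drawing with me. What is attached to what? N9 carries the furan ring, C6 carries a methyl group, and C3 carries the other methyl group. On the left of the arrow C3 is bonded to O4, and on the right it is bonded to N9, so N9-C3 forms and O4-C3 breaks. C6-N9 drops to a single bond, and C6-O4 rises to a double bond.

What might the barrier be? The forecaster reasoned that the furan ring would pull electron density from N9 and make it a weaker nucleophile. That should raise the barrier somewhat. The forecaster judged that the two methyl groups would neither help nor hinder much. It expected the product to lie below the reactant, with an ester-like linkage traded for two amide-like ones. The forecaster argued that the cyclic geometry would keep the barrier up despite that downhill drive.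

And the bonds at the top of the climb? The forecaster expected both changing bonds to be long and partly bonded, with N9-C3 somewhat longer than O4-C3. It pictured C3 roughly midway between the two heteroatoms, and it expected a central transition state.

Now leave the reasoning and open the calculation. Before any energy, you need the terms: barriers are counted from the minimum at the reactant end of the path; unless something else is named they are given in electronic energy, in the gas phase, at ωB97M-V/def2-TZVP//B3LYP-D3(BJ)/def2-SVP.

So how high is the climb? The calculation gives a barrier in electronic energy above the minimum at the reactant end of the path at ωB97M-V/def2-TZVP//B3LYP-D3(BJ)/def2-SVP in the gas phase that comes to 18.4 kcal/mol. The blind forecast of 28.0 kcal/mol for the barrier in electronic energy above the minimum at the reactant end of the path at ωB97M-V/def2-TZVP//B3LYP-D3(BJ)/def2-SVP in the gas phase lies 9.6 kcal/mol over the calculated value.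

What about the step as a whole? It comes to a reaction energy of -13.9 kcal/mol in electronic energy between the minima at the two ends of the path at ωB97M-V/def2-TZVP//B3LYP-D3(BJ)/def2-SVP in the gas phase.

Next, the geometry, and you should take one bond at a time. Start from the finished bond, where you have an N9-C3 distance of 1.44 Å at the product end of the path. Step back along the path and you reach an N9-C3 distance of 1.91 Å at the transition state. The forecast of 1.85 Å for N9-C3 is 0.06 Å shorter than the calculated value and counts as a hit.

Turn to the breaking bond, which shows an O4-C3 distance of 1.39 Å at the reactant end of the path and then an O4-C3 distance of 1.81 Å at the transition state. The forecast of 1.80 Å for O4-C3 is 0.01 Å shorter than the calculated value and counts as a hit.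

Lengths are one view of the saddle point, and the electrons give you another. By bond order is meant the Wiberg bond order in the IAO basis, by charge the IAO charge, at B3LYP-D3(BJ)/def2-SVP. At the top of the path the optimised structure has N9-C3 with a bond order of 0.40 at the transition state and O4-C3 with a bond order of 0.43. Now look around C6, where you find C6-O4 with a bond order of 1.36 and C6-N9 with a bond order of 1.43. What about the atom that C3 leaves? You can read O4 with a charge of -0.32 e at the reactant end of the path and then O4 with a charge of -0.42 e at the transition state.

How far has each bond travelled by that point? N9-C3 has made 39% of its change in bond order. O4-C3 has made 55% of its change in bond order. On average the two forming and breaking bonds stand at 47% of their change in bond order.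

That leaves the position of the transition state on the path. The blind forecast that the transition state would be central holds: the saddle point is central.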